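I start with what is drawn. The reactant is `CC1=C(C)C(=O)CC1`, with labels `C[C:3]1=[C:6](C)C[CH2:4][C:2]1=O`. It is a ring of five atoms. C2 is the carbonyl carbon. C3 sits next to it and bears a methyl group. C6 is doubly bonded to C3 and bears the other methyl group. C4 is a methylene carbon bonded to C2. One unlabelled methylene links C4 and C6.

Now the product, `C[C:3](=[C:2]=O)[C:6]1(C)C[CH2:4]1`. C4 has left C2 and sits on C6. C6, C4 and the unlabelled methylene make a ring of three atoms. C2 is doubly bonded both to oxygen and to C3. I write down the changes. C4-C6 forms. C4-C2 breaks. C2-C3 rises to a double bond. C3-C6 drops to a single bond. The reacting atoms C2, C3, C6 and C4 close a ring of four atoms at the transition state.

What would one expect from the structures alone? The forecaster judged the reactant a comfortable conjugated ring and the product a costly pairing of a small ring with a cumulated unit. It reasoned that the step should therefore be strongly uphill. From that it expected a transition state lying close to the product. The forecaster thought the carbonyl group would assist the cleavage at C2. It reasoned that C4 could swing over to C6 only once its old bond had lengthened, since the two atoms would start out too distant. So it expected a single transition state but two recognizable stages, with cleavage leading and closure following. For the barrier, the forecaster reasoned that an uphill reaction energy should be added to the reverse barrier.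

Now I follow the path. I fix my conventions before I go on: energies are given in electronic energy at B3LYP-D3(BJ)/def2-SVP in the gas phase, unless something else is named, and a barrier is counted from the minimum at the reactant end of the path. And for the bonds, by bond order is meant the Wiberg bond order in the IAO basis, by charge the IAO charge.

I go to the middle of the stretch and look at C4, placed between its old partner and its new one. There, 50% into the stretch of the path in which the bonds change, the electronic energy at B3LYP-D3(BJ)/def2-SVP in the gas phase stands at 83.3 kcal/mol above the minimum at the reactant end of the path; C4-C6 is 1.95 Å long (bond order 0.45), C4-C2 is 2.10 Å long (0.40).

Where is the top? In the calculation, the transition state lies at 52% of the stretch of the path in which the bonds change. The climb comes out as an 83.4 kcal/mol barrier in electronic energy above the minimum at the reactant end of the path at B3LYP-D3(BJ)/def2-SVP in the gas phase. A single-point energy on the same geometry gives an 84.7 kcal/mol barrier in electronic energy above the minimum at the reactant end of the path at ωB97M-V/def2-TZVP//B3LYP-D3(BJ)/def2-SVP in the gas phase. On the height, the blind forecast of 62.0 kcal/mol for the barrier in electronic energy above the minimum at the reactant end of the path at B3LYP-D3(BJ)/def2-SVP in the gas phase was 21.4 kcal/mol too low.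

How does the top sit between the two ends? The blind forecast that the transition state would be late does not hold: judged by how far the bond changes have come, the transition state is central.

Next I want the sequence of the two bonds at C4. For the new bond, C4-C6 is half changed at 53% of the stretch of the path in which the bonds change. For the old one, C4-C2 is half changed at 45% of that stretch. As to the sequence, the blind forecast that C4-C2 would change before C4-C6 along the path has the numbers leaning its way: they put C4-C2 ahead, though not by enough on every measure for a firm call.

I move on, past the top, and look again at the two distances from C4. At this place, 75% into the stretch of the path in which the bonds change, the electronic energy at B3LYP-D3(BJ)/def2-SVP in the gas phase stands at 73.5 kcal/mol above the minimum at the reactant end of the path; C4-C6 is 1.79 Å long (bond order 0.77), C4-C2 is 2.28 Å long (0.13).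

One question remains, the shape of the whole path. The blind forecast that the path would run in two stages does not hold: along the path the bonds change in one stage.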